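Before any barrier is believed, a sceptic asks what exactly it is a barrier of, and at which level. The drawing comes first: `Fc1cccc(/[CH:3]=[CH:8]/[CH2:2][B:6](Cl)Cl)c1>>Fc1cccc([C@H:3]([CH:8]=[CH2:2])[B:6](Cl)Cl)c1`. On the left, B6 carries two chlorine atoms and is bonded to the methylene carbon C2. C2 is joined to C8, and C8 is double-bonded to C3, which bears the fluorophenyl ring. On the right, B6 keeps both chlorine atoms but is bonded to C3, the carbon with the ring, while C8 and C2 form a vinyl group at its end. So B6-C3 forms and B6-C2 breaks, C8-C3 drops to a single bond, and C2-C8 rises to a double bond. The step drawn here, read from left to right, is a 1,3-borotropic shift of an allylboron compound.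

The saddle point and the minima on both sides were optimised at B3LYP-D3(BJ)/def2-SVP, and each other level is a single point on those geometries. What, then, does a change of level do to the barrier of this one step? And what does it do to the reaction energy? The setting, unless another is named: electronic energy, B3LYP-D3(BJ)/def2-SVP, the gas phase, with a barrier measured from the reactant at its lowest located minimum.

Start by changing the basis set alone and keeping the functional: set against B3LYP-D3(BJ)/def2-SVP, B3LYP-D3(BJ)/6-31G(d)//B3LYP-D3(BJ)/def2-SVP moves the barrier, counted from the reactant at its lowest located minimum, by 0.2 kcal/mol: the two values count as about the same; both barriers are in electronic energy in the gas phase. Now keep that basis set and change the functional: set against B3LYP-D3(BJ)/def2-SVP, M06-2X/6-31G(d)//B3LYP-D3(BJ)/def2-SVP lowers the barrier, counted from the reactant at its lowest located minimum, by 6.0 kcal/mol; both barriers are in electronic energy in the gas phase. What of a single point in the basis set of the geometry's own level, under another functional? Here, set against B3LYP-D3(BJ)/def2-SVP, ωB97X-D/def2-SVP//B3LYP-D3(BJ)/def2-SVP lowers the barrier, counted from the reactant at its lowest located minimum, by 3.0 kcal/mol; both barriers are in electronic energy in the gas phase. Two single points remain, and they share one basis set. For the first, set against B3LYP-D3(BJ)/def2-SVP, PBE0-D3(BJ)/def2-TZVP//B3LYP-D3(BJ)/def2-SVP lowers the barrier, counted from the reactant at its lowest located minimum, by 4.4 kcal/mol; both barriers are in electronic energy in the gas phase. For the second, set against B3LYP-D3(BJ)/def2-SVP, ωB97M-V/def2-TZVP//B3LYP-D3(BJ)/def2-SVP lowers the barrier, counted from the reactant at its lowest located minimum, by 3.5 kcal/mol; both barriers are in electronic energy in the gas phase.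

A shift is only a difference, so what are the barriers themselves? The geometry's own level has a 26.1 kcal/mol barrier above the reactant at its lowest located minimum, in electronic energy at B3LYP-D3(BJ)/def2-SVP in the gas phase. The single points, taken in the same sequence, begin with a 25.9 kcal/mol barrier above the reactant at its lowest located minimum, in electronic energy at B3LYP-D3(BJ)/6-31G(d)//B3LYP-D3(BJ)/def2-SVP in the gas phase. Next comes a 20.1 kcal/mol barrier above the reactant at its lowest located minimum, in electronic energy at M06-2X/6-31G(d)//B3LYP-D3(BJ)/def2-SVP in the gas phase, and then a 23.1 kcal/mol barrier above the reactant at its lowest located minimum, in electronic energy at ωB97X-D/def2-SVP//B3LYP-D3(BJ)/def2-SVP in the gas phase. The last two are a 21.7 kcal/mol barrier above the reactant at its lowest located minimum, in electronic energy at PBE0-D3(BJ)/def2-TZVP//B3LYP-D3(BJ)/def2-SVP in the gas phase and a 22.6 kcal/mol barrier above the reactant at its lowest located minimum, in electronic energy at ωB97M-V/def2-TZVP//B3LYP-D3(BJ)/def2-SVP in the gas phase.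

That leaves the two ends of the step, and the second question. The geometry's own level has a reaction energy of 5.9 kcal/mol between the reactant and the product, each at its lowest located minimum, in electronic energy at B3LYP-D3(BJ)/def2-SVP in the gas phase. The single points begin with a reaction energy of 6.7 kcal/mol between the reactant and the product, each at its lowest located minimum, in electronic energy at B3LYP-D3(BJ)/6-31G(d)//B3LYP-D3(BJ)/def2-SVP in the gas phase. Next comes a reaction energy of 6.0 kcal/mol between the reactant and the product, each at its lowest located minimum, in electronic energy at M06-2X/6-31G(d)//B3LYP-D3(BJ)/def2-SVP in the gas phase, and then a reaction energy of 5.4 kcal/mol between the reactant and the product, each at its lowest located minimum, in electronic energy at ωB97X-D/def2-SVP//B3LYP-D3(BJ)/def2-SVP in the gas phase. The last two are a reaction energy of 6.3 kcal/mol between the reactant and the product, each at its lowest located minimum, in electronic energy at PBE0-D3(BJ)/def2-TZVP//B3LYP-D3(BJ)/def2-SVP in the gas phase and a reaction energy of 4.5 kcal/mol between the reactant and the product, each at its lowest located minimum, in electronic energy at ωB97M-V/def2-TZVP//B3LYP-D3(BJ)/def2-SVP in the gas phase.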